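How high is the barrier to this five-membered ring, and how far has each new bond come at the top of it? Here is the step as drawn: `[CH2:9]=[N+:4]=[N-:2].c1ccc([C:1](c2ccccc2)=[S:6])cc1>>c1ccc([C:1]2(c3ccccc3)[N:2]=[N:4][CH2:9][S:6]2)cc1`. The step drawn here, read from left to right, is a 1,3-dipolar cycloaddition of a diazo compound to a thiocarbonyl group. The other way round in which these two partners could join is not computed here, so this calculation says nothing on which way round is preferred. I read the atoms now. Partner A is `[CH2:9]=[N+:4]=[N-:2]`, which bears N2, N4 and C9, and partner B is `[S:6]=[C:1](c1ccccc1)c1ccccc1`, which bears C1 and S6. Two bonds form: C9-S6 and N2-C1. C1 carries two phenyl rings and a double bond to S6. C9 is a methylene end, joined by a double bond to N4, and N4 is joined to N2. The ring holds five atoms: C1, N2, N4, C9 and S6. C9-N4 drops to a single bond. S6-C1 drops to a single bond. N4-N2 is drawn double on both sides. That leaves three questions for me. How far has each bond come at the saddle point? Which partner gives electrons? What does it cost to bend each partner into shape?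

I go to the saddle point. The optimised structure has C9-S6 at 2.36 Å and N2-C1 at 2.36 Å at the transition state. The product end of the path has C9-S6 measuring 1.83 Å at the product end of the path and N2-C1 measuring 1.51 Å. Now I need bond orders. By bond order is meant the Wiberg bond order in the IAO basis, by charge the IAO charge, at B3LYP-D3(BJ)/def2-SVP. I take the forming bonds in turn. C9-S6 has covered 40% of the way to its product bond order at the transition state. N2-C1 has covered 27% of the way to its product bond order. On average the two forming bonds stand at 34% of their change in bond order, and the saddle point is early. I note the shape of the path too: along the path the bonds change in one stage. The bonds already in place show a bond order of 1.30 for C9-N4 at the transition state, a bond order of 1.45 for S6-C1 and a bond order of 2.30 for N4-N2.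

I commit to that and turn to the electrons. Which partner gives them up? Partner A has given up 0.17 e of charge at the transition state, and partner B has taken up 0.17 e of charge at the transition state.

Now the energies. The level is ωB97M-V/def2-TZVP//B3LYP-D3(BJ)/def2-SVP in the gas phase and the energies are given in free energy (low modes after Grimme, 1 M), unless something else is named; a barrier is counted from the complex of the two partners. The orbitals come next. The gap from the HOMO of partner A to the LUMO of partner B at B3LYP-D3(BJ)/def2-SVP, 3.6 eV, is smaller than the gap from the HOMO of partner B to the LUMO of partner A at B3LYP-D3(BJ)/def2-SVP, 4.4 eV. What does the bending cost? The electronic distortion energy of partner A at B3LYP-D3(BJ)/def2-SVP in the gas phase, 15.3 kcal/mol, is larger than that of partner B, 3.3 kcal/mol. Against that stands an electronic interaction energy of -15.7 kcal/mol between the two distorted partners at the transition state at B3LYP-D3(BJ)/def2-SVP in the gas phase. How high is the barrier, then? The calculation gives a 13.1 kcal/mol barrier in free energy (low modes after Grimme, 1 M) above the complex of the two partners at ωB97M-V/def2-TZVP//B3LYP-D3(BJ)/def2-SVP in the gas phase. Where does the step end? It ends with a -20.2 kcal/mol reaction energy in free energy (low modes after Grimme, 1 M) between the minima at the two ends of the path at ωB97M-V/def2-TZVP//B3LYP-D3(BJ)/def2-SVP in the gas phase.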